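Every bond survives this step, and the drawing at the finish is the drawing at the outset. Each ring keeps its substituents on both sides of the step, and only the angle between the two rings alters. In each the step is the passage of two linked aromatic rings through one plane. All three axes share one pattern, a ring nitrogen bonded to a carbon of a benzene ring. Behind energies and structures stands OrbMol v2 (a neural network potential). The three molecules are read below in turn, first by their substituents and then by their paths.

The first molecule, case A, is `Cc1cc[c:8](C)[c:1](-[n:6]2[c:2](-[c:4]3ccc(Cl)cc3)cc(CNC3CCCCC3)[c:3]2C)[cH:5]1`. Its axis, N6-C1, joins a pyrrole ring to a benzene ring, and the pyrrole also carries a cyclohexylaminomethyl arm on its far side. Of the four atoms beside the axis of case A, C3 bears a methyl group, C2 bears an aryl ring, C5 bears a hydrogen and C8 bears a methyl group. The ring attached through C2-C4 ends in a chlorine atom. Going through the plane brings C2 of case A past C5 and C3 past C8.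

The second molecule, case B, is `CCOC(=O)c1c(C)[n:16][n:15](-[c:14]2[cH:9]cc(C)c[c:13]2C)[c:10]1-[c:11]1ccc(N(C)C)cc1`. Its axis, N15-C14, joins a pyrazole ring to a benzene ring, and the pyrazole holds an ethyl ester and a methyl group on its two remaining carbons. Of the four atoms beside the axis of case B, C10 bears an aryl ring, N16 is bare, C13 bears a methyl group and C9 bears a hydrogen. A dimethylamino group sits at the far end of the substituent ring. Going through the plane brings C10 of case B past C9 and N16 past C13.

The third molecule, case C, is `Cc1cc[c:17](-[c:18]2cs/[c:24](=N\NC(=O)c3ccc(O)cc3)[n:21]2-[c:20]2[c:19](C)ccc[c:23]2[CH3:22])cc1`. Its axis, N21-C20, joins a five-membered ring of sulfur, nitrogen and three carbons to a benzene ring. Of the four atoms beside the axis of case C, C18 bears an aryl ring, C24 bears a nitrogen substituent, C19 bears a methyl group and C23 bears a methyl group. The chain on C24 ends in a hydroxybenzoyl group, and the ring on C18 is a methylphenyl group. Going through the plane brings C18 of case C past C23 and C24 past C19.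

How do the three barriers rank? Each path is read in the same order: the height, the turn, the nearest contact, and the balance of the two ends.

Counting starts at the first minimum, with gas-phase electronic energy. The first path reaches a saddle point 32.8 kcal/mol above the start for case A. One starting conformer of each molecule was followed. At the outset the twist about N6-C1 of case A is about 70°, at the top 10°, at the finish about 75°. At the top, where C2 of case A meets C5, C4···H5 is down to 2.12 Å. The end minus the start of case A is 0.5 kcal/mol, too little to call one the lower.

The second path crosses a barrier of 9.3 kcal/mol for case B. The twist about N15-C14 of case B moves from about 65° through 0° at the top to about 65°. The group joined through C10-C11 of case B turns as well. Where C10 of case B passes C9, the nearest approach is C11···H9 at 2.20 Å. The end minus the start of case B is 0.1 kcal/mol, too little to call one the lower.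

The third path tops out at a saddle point 41.3 kcal/mol above the start for case C. The twist of one ring against the other of case C reads 5° at the top, against about 75° at the outset and about 80° at the finish. The group joined through C17-C18 of case C turns as well. Where C18 of case C passes C23, the nearest approach is C17···H22 at 2.52 Å. The end of case C lies at 0.4 kcal/mol against the start, which counts as level.

All of these energies come from a single treatment. The potential was trained to match ωB97M-V with def2-TZVPD. The three heights now give the order. Ranked by rising barrier: case B, case A, case C. Each entry in that order brings its own ring pair and its own substituents. These are different molecules, so a gap in barrier need not come from the axis alone. The paths themselves carry a limit as well. A single saddle point was found per molecule, and more may exist.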